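`CCOC(=O)[C:8]1=[C:6](OC)[C@@H:1]2CC[C@H:4]1[C:2]2=[O:3]`

One group on C8 is all that separates the two structures: the ethoxycarbonyl member is `CCOC(=O)[C:8]1=[C:6](OC)[C@@H:1]2CC[C@H:4]1[C:2]2=[O:3]`, and the ethyl member is `CC[C:8]1=[C:6](OC)[C@H:1]2CC[C@@H:4]1[C:2]2=[O:3]`. The methoxy group on C6 and the carbonyl bridge at C2 stand in both.

The step, drawn for the ethoxycarbonyl member, is `CCOC(=O)[C:8]1=[C:6](OC)[C@@H:1]2CC[C@H:4]1[C:2]2=[O:3]>>CCOC(=O)[C:8]1=[CH:4]CC[CH:1]=[C:6]1OC.[C-:2]#[O+:3]`. The carbonyl carbon C2 is bonded to both C1 and C4. Two bonds break, C1-C2 and C4-C2, and carbon monoxide leaves. The ethyl member gives up its bridge in the same way. Where does the varied group sit relative to these bonds? C8 carries neither of them. It lies one bond from C4 and two bonds from C1, with C6 between. What does the swap of groups do to the barrier? And does it touch the two breaking bonds alike?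

Start with the energies: unless the sentence names something else, read every energy as electronic energy at ωB97M-V/def2-TZVP on geometries from B3LYP-D3(BJ)/def2-SVP in the gas phase and every barrier as measured from the reactant at its lowest located minimum. For this pair, going from the ethyl member to the ethoxycarbonyl member raises the barrier in electronic energy above the reactant at its lowest located minimum at ωB97M-V/def2-TZVP//B3LYP-D3(BJ)/def2-SVP in the gas phase by 2.9 kcal/mol, from 37.0 kcal/mol to 39.9 kcal/mol.

Now each transition state, one bond at a time. C8 is bonded to C4. The bond to ask about next is C4-C2. How long is it in each member? C4-C2 at the transition state of the ethoxycarbonyl member, 2.00 Å, is shorter than that bond at the transition state of the ethyl member, 2.04 Å. And C1-C2, at the other end of the bridge? C1-C2 at the transition state of the ethoxycarbonyl member, 2.26 Å, is longer than that bond at the transition state of the ethyl member, 2.10 Å. Within each member the two distances stand side by side: C4-C2 at the transition state of the ethyl member, 2.04 Å, is shorter than C1-C2, 2.10 Å, and C1-C2 at the transition state of the ethoxycarbonyl member, 2.26 Å, is longer than C4-C2, 2.00 Å.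

The next questions concern bond orders: the bond orders are of Wiberg's kind, in the IAO basis, at B3LYP-D3(BJ)/def2-SVP. How far have C1-C2 and C4-C2 come by the transition state? The mean share of their change in bond order that the two breaking bonds have made at the transition state of the ethyl member, 55%, and that at the transition state of the ethoxycarbonyl member, 59%, are about the same. In the ethyl member taken alone, C1-C2 and C4-C2 are about equally far along at the transition state of the ethyl member. How evenly do the two bonds change in each member? The synchronicity at the transition state of the ethyl member, 0.97, is larger than that at the transition state of the ethoxycarbonyl member, 0.88. Where on the path does the saddle point stand? In the calculation, the transition state is central in both members.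

Where does the step end, with the ring and carbon monoxide apart? The reaction energy in electronic energy between the separate, relaxed molecules of the two sides at ωB97M-V/def2-TZVP//B3LYP-D3(BJ)/def2-SVP in the gas phase for the ethoxycarbonyl member, 9.9 kcal/mol, is higher than that for the ethyl member, 4.5 kcal/mol.

Does the barrier go along with the C1-C2 distance at the transition state?

In this pair the lower barrier in electronic energy above the reactant at its lowest located minimum at ωB97M-V/def2-TZVP//B3LYP-D3(BJ)/def2-SVP in the gas phase goes with the shorter C1-C2 distance at the transition state.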